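Which groups sit at the reacting atoms? Read them off the reaction as drawn: `CO/[C:2](=[N:6]\C)[N-:3][N+:9]#[C:5]C1CCC1>>CO[c:2]1[n:6](C)[c:5](C2CCC2)[n:9][n:3]1`. As drawn, from left to right, this step is a ring closure of an N-imidoyl nitrile imine to a 4H-1,2,4-triazole.

C5, at one end of the new bond, carries a cyclobutyl group, and N6, at the other end, carries a methyl group. Next to N6 stands C2, which bears a methoxy group. What is the molecule on the left? It is an open chain: C2 is double-bonded to N6 and single-bonded to N3; N3 holds the formal negative charge and is joined to N9; N9 holds the formal positive charge and is triple-bonded to C5. And the molecule on the right? It is a neutral ring compound with no formal charges. Its ring has five atoms, three of them nitrogen and two of them carbon. Going round, you meet C2, N6, C5, N9 and N3. Which bond is new? C5-N6 forms and closes the ring. Which bond is gone? None breaks. Write the product with localised bonds: N3-C2 rises to a double bond, C2-N6 drops to a single bond, and C5-N9, triple on the left, is double on the right.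

The two levels differ in how the energy is computed, not in the structures: the geometries are those of B3LYP-D3(BJ)/def2-SVP; all energies are electronic energies in the gas phase; by reaction energy is meant the difference between the reactant and the product, each at its lowest located minimum. The reaction energy of this step is -52.1 kcal/mol at B3LYP-D3(BJ)/def2-SVP, -50.5 kcal/mol at B3LYP-D3(BJ)/def2-TZVP: a shift of +1.6 kcal/mol. In this class, with 65 steps counted, the same change of level shifts the reaction energy by +1.7 kcal/mol in the median, by +1.0 kcal/mol to +2.2 kcal/mol in eight of ten; this step is among those counted and lies inside that span. As to a further step of the class, add 1.7 kcal/mol to its reaction energy at B3LYP-D3(BJ)/def2-SVP to estimate the one at B3LYP-D3(BJ)/def2-TZVP; 0.7 kcal/mol is the margin (how far that span reaches from its median); what the margin covers is the shift's spread among the counted steps, not the error of either level. On this step: -52.1 kcal/mol plus 1.7 kcal/mol gives -50.4 kcal/mol; the value computed at B3LYP-D3(BJ)/def2-TZVP is -50.5 kcal/mol; the two values lie 0.1 kcal/mol apart, inside the margin; if the 1.7 kcal/mol is left out, the gap comes to 1.6 kcal/mol. On the same geometries the more reliable ωB97M-V/def2-TZVP gives this step a reaction energy of -59.0 kcal/mol.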